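Student: When these two molecules join, what does the transition state look like, and how high is the barrier?

Tutor: Let us begin with what the forecaster could see and what it could not. It saw the structures, the bonds that change, the level and the medium. It saw no number of the calculation. The reaction as drawn is `COC(=O)[c:1]1c(=O)o[cH:2][cH:7][cH:9]1.CO[C:6](C)=[CH2:4]>>COC(=O)[C@:1]12C(=O)O[C@H:2]([CH:7]=[CH:9]1)[C@@:6](C)(OC)[CH2:4]2`. As drawn, from left to right, this step is a Diels-Alder reaction of a 2-pyrone with an alkene. Partner A is `COC(=O)[c:1]1[cH:9][cH:7][cH:2]oc1=O`, which bears C1, C2, C7 and C9, and partner B is `[CH2:4]=[C:6](C)OC`, which bears C4 and C6.

Now read the drawing slowly. Partner A is a six-membered ring that holds one oxygen atom. The carbonyl carbon of the lactone stands between C1 and that ring oxygen, and C2 is joined to the same oxygen on the other side. C1 also carries the ester group. In partner B, C6 carries a methoxy group and a methyl group, and C4 is the methylene end. Two new bonds form, C1-C4 and C2-C6. In the drawing, C9-C7 rises to a double bond, while C1-C9, C7-C2 and C4-C6 each drop to a single bond.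

From there the forecaster built its picture. The forecaster reasoned that the lactone carbonyl and the ester group would leave partner A electron-poor. It reasoned that the methoxy group on C6 would leave partner B electron-rich. C4 should then be the nucleophilic end, but the forecaster mistook C1 for the most electrophilic carbon of the ring, when the two carbonyl groups on C1 in fact make C2 the electrophilic end of the diene. The forecaster concluded that C1-C4 would form well ahead of C2-C6. It expected C6 to stay at a long distance from C2. For the barrier, the forecaster reasoned that the match between the two partners would lower it. It expected the loss of some ring stabilisation and the crowded surroundings of C6 to work the other way. The forecaster concluded that the transition state would be early, with little change in the shape of the ring.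

Now to the calculation. The saddle point has a single imaginary frequency of 528i cm-1. The optimised structure has a C1-C4 distance of 2.17 Å at the transition state; the forecast of 2.05 Å for C1-C4 was 0.12 Å too short, which counts as a hit. At the carbon joined to the ring oxygen, the structure has a C2-C6 distance of 2.13 Å. The forecast of 2.85 Å for C2-C6 was 0.72 Å too long. The two new bonds end up with a C1-C4 distance of 1.56 Å at the product end of the path and a C2-C6 distance of 1.56 Å.

Distances are one measure of progress, and bond orders are another. By bond order is meant the Wiberg bond order in the IAO basis, by charge the IAO charge, at B3LYP-D3(BJ)/def2-SVP. The forming bonds carry C1-C4 with a bond order of 0.42 at the transition state and C2-C6 with a bond order of 0.41. Inside the ring of partner A the calculation has C9-C7 with a bond order of 1.55, C1-C9 with a bond order of 1.26 and C7-C2 with a bond order of 1.30. The old double bond of partner B stands at C4-C6 with a bond order of 1.34. Set against the whole path, the two forming bonds have made 44% of their change in bond order on average. The blind forecast that the transition state would be early does not hold: the transition state is central. Along the path the bonds change in one stage, and C1-C4 and C2-C6 are about equally far along at the transition state. The forecast that C1-C4 would form well ahead of C2-C6 therefore does not hold. C1-C4 makes up 40% of the stretching of the two forming bonds in the imaginary mode, and C2-C6 makes up 60% of the stretching of the two forming bonds in the imaginary mode.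

Next, the frontier orbitals of the two separate molecules. The gap from the HOMO of partner B to the LUMO of partner A at B3LYP-D3(BJ)/def2-SVP, 3.7 eV, is smaller than the gap from the HOMO of partner A to the LUMO of partner B at B3LYP-D3(BJ)/def2-SVP, 7.9 eV.

The energies come now, and they need a convention: barriers are counted from the separated molecules; unless something else is named they are given in electronic energy, in the gas phase, at ωB97M-V/def2-TZVP//B3LYP-D3(BJ)/def2-SVP. Reaching the saddle point asks something of each molecule: the electronic distortion energy of partner B at B3LYP-D3(BJ)/def2-SVP in the gas phase, 16.7 kcal/mol, is smaller than that of partner A, 28.0 kcal/mol. Against that bill stands an electronic interaction energy of -24.5 kcal/mol between the two distorted partners at the transition state at B3LYP-D3(BJ)/def2-SVP in the gas phase. For the step as a whole, the calculation has a -25.0 kcal/mol reaction energy in electronic energy between the separate, relaxed molecules of the two sides at ωB97M-V/def2-TZVP//B3LYP-D3(BJ)/def2-SVP in the gas phase. A surrounding medium is one more question. Going from the gas phase to a conductor-like polarizable continuum model of acetonitrile at B3LYP-D3(BJ)/def2-SVP, in electronic energy, raises the barrier, counted from the separated molecules, by 1.4 kcal/mol. Going from the gas phase to a conductor-like polarizable continuum model of toluene at B3LYP-D3(BJ)/def2-SVP, in electronic energy, moves the barrier, counted from the separated molecules, by 0.8 kcal/mol, which counts as about the same.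

Last comes the height of the climb itself, which you asked about, across five levels. The barrier in electronic energy above the separated molecules in the gas phase, always with the saddle point and the minima on both sides as optimised at B3LYP-D3(BJ)/def2-SVP, comes to 20.3 kcal/mol at B3LYP-D3(BJ)/def2-SVP, 20.3 kcal/mol at B3LYP-D3(BJ)/6-31G(d), 22.1 kcal/mol at PBE0-D3(BJ)/def2-TZVP, 23.1 kcal/mol at ωB97X-D/def2-SVP and 25.0 kcal/mol at ωB97M-V/def2-TZVP. The blind forecast of 19.0 kcal/mol for the barrier in electronic energy above the separated molecules at ωB97M-V/def2-TZVP//B3LYP-D3(BJ)/def2-SVP in the gas phase was 6.0 kcal/mol too low.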